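How high is the barrier for this step, and how far does that number differ from one level of theory to another?

Two bonds have to be made in `C[C:1]#[N+:3][S-:2].CS[CH:6]=[CH2:9]>>CS[C@H:6]1[C:1](C)=[N:3][S:2][CH2:9]1`: C1-C6 and S2-C9. No bond has to be broken outright. C6-C9 drops to a single bond, and C1-N3, a triple bond as `C[C:1]#[N+:3][S-:2]` is drawn, is a double bond in the drawn product. In that reactant N3 carries a formal plus charge and S2 a formal minus charge. The methyl group stands on C1 and the methylthio group on C6. The new ring has five members: C1, N3, S2, C9 and C6.

As drawn, from left to right, this step is a 1,3-dipolar cycloaddition of a nitrile sulfide to an alkene.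

The saddle point and the minima on both sides were optimised at B3LYP-D3(BJ)/def2-SVP, and every other level here is a single point on those geometries. So what does the climb come to, and how far does the number differ from level to level?

What follows is electronic energy at B3LYP-D3(BJ)/def2-SVP in the gas phase wherever nothing else is named, with each barrier counted from the separated molecules. The calculation finds a barrier of 5.8 kcal/mol in electronic energy above the separated molecules at B3LYP-D3(BJ)/def2-SVP in the gas phase. The step as a whole carries a reaction energy of -43.6 kcal/mol in electronic energy between the separate, relaxed molecules of the two sides at B3LYP-D3(BJ)/def2-SVP in the gas phase.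

Take now the level that differs from the geometry's own in its basis set alone. Here the step has a barrier of 6.4 kcal/mol in electronic energy above the separated molecules at B3LYP-D3(BJ)/6-31G(d)//B3LYP-D3(BJ)/def2-SVP in the gas phase. Beside it stands a reaction energy of -44.6 kcal/mol in electronic energy between the separate, relaxed molecules of the two sides at B3LYP-D3(BJ)/6-31G(d)//B3LYP-D3(BJ)/def2-SVP in the gas phase. In electronic energy in the gas phase, the change from B3LYP-D3(BJ)/def2-SVP to B3LYP-D3(BJ)/6-31G(d)//B3LYP-D3(BJ)/def2-SVP moves the barrier, counted from the separated molecules, by 0.6 kcal/mol, which counts as about the same.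

Next, keep the original basis set and change the functional. This single point returns a barrier of 4.9 kcal/mol in electronic energy above the separated molecules at PBE0-D3(BJ)/def2-SVP//B3LYP-D3(BJ)/def2-SVP in the gas phase. The two ends of the step are separated by a reaction energy of -52.1 kcal/mol in electronic energy between the separate, relaxed molecules of the two sides at PBE0-D3(BJ)/def2-SVP//B3LYP-D3(BJ)/def2-SVP in the gas phase. In electronic energy in the gas phase, the change from B3LYP-D3(BJ)/def2-SVP to PBE0-D3(BJ)/def2-SVP//B3LYP-D3(BJ)/def2-SVP moves the barrier, counted from the separated molecules, by 0.9 kcal/mol, which counts as about the same.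

Another functional comes with the basis set of the first single point. There the step shows a barrier of 10.3 kcal/mol in electronic energy above the separated molecules at M06-2X/6-31G(d)//B3LYP-D3(BJ)/def2-SVP in the gas phase. With it goes a reaction energy of -47.9 kcal/mol in electronic energy between the separate, relaxed molecules of the two sides at M06-2X/6-31G(d)//B3LYP-D3(BJ)/def2-SVP in the gas phase. In electronic energy in the gas phase, the change from B3LYP-D3(BJ)/def2-SVP to M06-2X/6-31G(d)//B3LYP-D3(BJ)/def2-SVP raises the barrier, counted from the separated molecules, by 4.4 kcal/mol.

Two levels remain, with one functional and two basis sets. The first of them yields a barrier of 12.2 kcal/mol in electronic energy above the separated molecules at ωB97X-D/6-311+G(d,p)//B3LYP-D3(BJ)/def2-SVP in the gas phase. Its counterpart for the whole step is a reaction energy of -46.7 kcal/mol in electronic energy between the separate, relaxed molecules of the two sides at ωB97X-D/6-311+G(d,p)//B3LYP-D3(BJ)/def2-SVP in the gas phase. In electronic energy in the gas phase, the change from B3LYP-D3(BJ)/def2-SVP to ωB97X-D/6-311+G(d,p)//B3LYP-D3(BJ)/def2-SVP raises the barrier, counted from the separated molecules, by 6.3 kcal/mol.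

The second of them yields a barrier of 13.5 kcal/mol in electronic energy above the separated molecules at ωB97X-D/def2-TZVP//B3LYP-D3(BJ)/def2-SVP in the gas phase. For the whole step it has a reaction energy of -45.8 kcal/mol in electronic energy between the separate, relaxed molecules of the two sides at ωB97X-D/def2-TZVP//B3LYP-D3(BJ)/def2-SVP in the gas phase. In electronic energy in the gas phase, the change from B3LYP-D3(BJ)/def2-SVP to ωB97X-D/def2-TZVP//B3LYP-D3(BJ)/def2-SVP raises the barrier, counted from the separated molecules, by 7.7 kcal/mol.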